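`Cl/[CH:9]=[CH:5]\[O:4][CH2:3][C:7]#[CH:1]`

The drawn reactant carries a chlorine atom on C9, which is double-bonded to C5. C5 bears the ether oxygen O4, and O4 is joined to the methylene carbon C3. On the other side of C3 stands C7, the inner carbon of a terminal alkyne whose outer carbon is C1. The reaction as drawn is `Cl/[CH:9]=[CH:5]\[O:4][CH2:3][C:7]#[CH:1]>>Cl[C@H:9]([CH:1]=[C:7]=[CH2:3])[CH:5]=[O:4]`. As drawn, from left to right, this step is a propargyl Claisen-type [3,3]-sigmatropic rearrangement to an allene.

Comparing the two sides shows what has to happen. C9-C1 forms and O4-C3 breaks. Six atoms run in a chain from C9 through C5, O4, C3 and C7 to C1, and the new bond joins the two ends of that chain. C5-O4 rises to a double bond, which gives the aldehyde group, and C9-C5 drops to a single bond. C3-C7 rises to a double bond, while C7-C1 goes from triple to double. In the drawn product, C9 holds chlorine, hydrogen, the aldehyde carbon C5 and the allene carbon C1, and C3 has become the methylene end of the allene.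

What follows is electronic energy at B3LYP-D3(BJ)/def2-SVP in the gas phase wherever nothing else is named, with each barrier counted from the minimum at the reactant end of the path. By bond order is meant the Wiberg bond order in the IAO basis. Along the path the bonds change in one stage.

Where on the path does the transition state lie? The transition state lies at 39% of the stretch of the path in which the bonds change, and judged by how far the bond changes have come, the transition state is early.

How high does the path climb to reach it? The computed path shows a barrier of 28.0 kcal/mol in electronic energy above the minimum at the reactant end of the path at B3LYP-D3(BJ)/def2-SVP in the gas phase. Beside it stands a barrier of 31.8 kcal/mol in electronic energy above the minimum at the reactant end of the path at ωB97M-V/def2-TZVP//B3LYP-D3(BJ)/def2-SVP in the gas phase.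

The atoms to look at next are the pair C9 and C1 and the pair O4 and C3. 52% into the stretch of the path in which the bonds change, the electronic energy at B3LYP-D3(BJ)/def2-SVP in the gas phase stands at 25.9 kcal/mol above the minimum at the reactant end of the path; C9-C1 is 2.16 Å long (bond order 0.45), O4-C3 is 2.01 Å long (0.30). Then the same two pairs of atoms, C9 with C1 and O4 with C3, are read once more. 95% into that stretch the energy stands at -4.7 kcal/mol; C9-C1 is 1.61 Å long (bond order 0.92), O4-C3 is 2.33 Å long (0.05). The point at 95% of that stretch is not the path's end: its energy stands 18.9 kcal/mol above the minimum at the product end of the path. The calculation gives a reaction energy of -23.6 kcal/mol in electronic energy between the minima at the two ends of the path at B3LYP-D3(BJ)/def2-SVP in the gas phase.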